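`COC(=O)[N+:2](=[O:1])[O-:8].[CH:9]#[CH:5]`

The ring where the bonds change has five atoms: N2, O1, C9, C5 and O8. Three of them come from `COC(=O)[N+:2](=[O:1])[O-:8]`, where N2 carries the ester group and the two oxygens O1 and O8. The other two are the carbons of `C#C`, and each of those carbons carries one hydrogen. I write the whole change out once: `COC(=O)[N+:2](=[O:1])[O-:8].[CH:9]#[CH:5]>>COC(=O)[N:2]1[O:1][CH:9]=[CH:5][O:8]1`.

Now I read the drawing, bond by bond. Each carbon pairs with one oxygen: C9 with O1, C5 with O8. O1-C9 is a new bond. O8-C5 is a new bond. That makes two bonds that form. O1-N2 is drawn double in the reactant and single in the product, so O1-N2 drops to a single bond. C9-C5 is drawn triple in `C#C` and double in `COC(=O)[N:2]1[O:1][CH:9]=[CH:5][O:8]1`. The reactant is drawn with a formal plus on N2 and a formal minus on O8. The product is drawn with no formal charges, and the ester group stays on N2.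

That settles the structures. Three questions stay open for me. Where on the path does the transition state lie? How high is it? Do O1-C9 and O8-C5 change together, or one after the other?

I need my terms fixed for the walk. Unless something else is named, an energy here is an electronic energy at B3LYP-D3(BJ)/def2-SVP in the gas phase, and a barrier is counted from the complex of the two partners. By bond order is meant the Wiberg bond order in the IAO basis, by charge the IAO charge.

I take a point on the reactant side of the path. What I look at there is the pair of distances, O1 to C9 and O8 to C5, and the bond order of each. 24% into the stretch of the path in which the bonds change, the electronic energy at B3LYP-D3(BJ)/def2-SVP in the gas phase stands at 17.8 kcal/mol above the complex of the two partners; O1-C9 is 2.22 Å long (bond order 0.14), O8-C5 is 2.23 Å long (0.14).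

Next I go to the top of the climb and ask where it sits. The transition state lies at 51% of the stretch of the path in which the bonds change. I also want its position in terms of the bonds themselves. Judged by how far the bond changes have come, the transition state is central.

Now the height of that top. The climb comes out as a barrier in electronic energy above the complex of the two partners at B3LYP-D3(BJ)/def2-SVP in the gas phase that comes to 26.0 kcal/mol. Beside it I set a barrier in electronic energy above the complex of the two partners at ωB97M-V/def2-TZVP//B3LYP-D3(BJ)/def2-SVP in the gas phase that comes to 30.5 kcal/mol.

I move on past the top, to the product side. I watch the same two distances and the same two bond orders. 77% into the stretch of the path in which the bonds change, the electronic energy at B3LYP-D3(BJ)/def2-SVP in the gas phase stands at 11.4 kcal/mol above the complex of the two partners; O1-C9 is 1.69 Å long (bond order 0.79), O8-C5 is 1.71 Å long (0.78).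

One question is left, the order of the two new bonds. I take each bond by itself and mark where it reaches the middle of its change. O1-C9 reaches half of its change at 56% of the stretch of the path in which the bonds change. O8-C5 reaches half of its change at 56% of that stretch. Then I check the two bonds at the saddle point. At the transition state, O1-C9 and O8-C5 are about equally far along. Last, I look at the whole path. Along the path O1-C9 and O8-C5 change together.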